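Drawn out, for later use: `[C-:8]#[O+:3].C=C[C:9](=C)[NH2:7]>>C=C[C:9](=C)[C:8](=[O:3])[NH2:7]` is the first reaction and `O[c+:13]1[n-:12][c:4]([OH:10])[cH:11][nH:6]1>>O[C+:13]([N:12]=[C:4]=[CH:11][OH:10])[NH-:6]` is the second reaction. The two share no molecule, and on the page they look nothing alike.

Start with the first reaction. Two molecules go in. One is carbon monoxide, `[C-:8]#[O+:3]`, with its carbon labelled C8 and its oxygen labelled O3, joined by a triple bond, a formal minus on carbon and a formal plus on oxygen. The other is the diene `C=C[C:9](=C)[NH2:7]`: a chain of four carbons with two carbon-carbon double bonds. Its inner carbon C9 carries three things, namely the vinyl group, a methylene end and the amino group with nitrogen N7.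

Now compare C9 on the two sides of the arrow. On the left it holds N7. On the right it holds C8, and N7 has moved on to C8. Written as bonds: C9-N7 breaks, C8-C9 forms, and C8-N7 forms in the same step. C8-O3, a triple bond as drawn, drops to a double bond. One molecule comes out, `C=C[C:9](=C)[C:8](=[O:3])[NH2:7]`. The diene skeleton is still there with both of its carbon-carbon double bonds, but C9 now bears a primary amide group: C8 is the carbonyl carbon, O3 the carbonyl oxygen, N7 the amide nitrogen. The amine of the start has become an amide, and the carbon of the amide group is the one that came in as carbon monoxide. At the transition state three of the four labelled atoms, C8, C9 and N7, form a ring, and C8-O3 lies outside it.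

All barriers here stand at ωB97M-V/def2-TZVP on geometries from B3LYP-D3(BJ)/def2-SVP in the gas phase; the first reaction's barriers are counted from the separated molecules, the second's from the minimum at the reactant end of the path.

Temperature 298.15 K; zero-point and thermal terms from a frequency calculation at B3LYP-D3(BJ)/def2-SVP.

The barrier of the first reaction, kind by kind, in kcal/mol: 85.3 (electronic energy), 84.5 (with zero-point energy), 83.8 (enthalpy), 94.6 (free energy, harmonic, 1 atm), 92.8 (free energy, low modes after Grimme, 1 M).

The second reaction starts from one molecule, `O[c+:13]1[n-:12][c:4]([OH:10])[cH:11][nH:6]1`. It is a five-membered ring of three carbons and two nitrogens. C13 stands between the two nitrogens, N12 and N6, bears an unlabelled hydroxyl group and has a formal plus. N12 has a formal minus. C4 stands next to N12 and bears the hydroxyl oxygen O10. C11, with its one hydrogen, links C4 to N6, and N6 carries a hydrogen of its own.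

Go round the ring and see what is gone on the right of the arrow. C11-N6 breaks, and the ring is open. C4-O10 breaks too, and O10-C11 forms: the hydroxyl oxygen has moved from C4 to the neighbouring carbon C11. N12-C4 rises to a double bond, and C13-N12 drops to a single bond. The product, `O[C+:13]([N:12]=[C:4]=[CH:11][OH:10])[NH-:6]`, is an open chain. C13 keeps its hydroxyl group and its formal plus and now ends in N6, which has the formal minus. From C13 the chain runs through N12 and C4 to C11, with C4 as the middle atom of a cumulated stretch, and C11 ends in the hydroxyl group of O10. At the transition state the reacting atoms form a ring of six atoms.

From electronic energy to free energy, the second reaction's barrier in kcal/mol reads 99.7 (electronic energy), 96.1 (zero-point energy added), 96.5 (enthalpy), 95.0 (free energy, harmonic, 1 atm), 95.2 (free energy, low modes after Grimme, 1 M).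

At 298.15 K a move of the standard state from 1 atm to 1 M takes 1.9 kcal/mol (RT ln 24.46) off a free-energy barrier where two molecules become one saddle point, as in the first reaction; where one species goes in, as in the second reaction, it changes nothing.

What is left of the last step once the standard state is set aside, +0.1 in the first reaction and +0.2 kcal/mol in the second, is the low modes' treatment after Grimme.

Side by side, two molecules go into the first reaction, one into the second reaction; in neither is a hydrogen among the atoms whose bonds form or break.

Both drawings end in one molecule, and in each a carbon-nitrogen bond breaks. In the carbon monoxide case that bond is C9-N7. In the ring it is C11-N6. From there they part ways. The new bonds on the carbon monoxide side join carbon to carbon and carbon to nitrogen, while the new bond in the ring joins carbon to oxygen. One drawing has no ring on either side of the arrow, and the other loses the ring it starts with. The formal charges of carbon monoxide are gone from the drawn amide. In the ring reaction a pair of charges is still there at the end: the minus has moved from N12 to N6, and the plus stays on C13.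

Carbon monoxide and the diene on one side, the lone ring on the other: in electronic energy the second reaction's barrier is the higher by 14.4 kcal/mol, in free energy (low modes after Grimme, 1 M) by 2.4 kcal/mol: the gap has shrunk by 12.0 kcal/mol.

Back to the atoms in play, four labelled ones in the carbon monoxide reaction and six in the ring.

Zero-point energy gives +2.8, the step to enthalpy -1.1, the step to free energy +12.3 and the last step -2.0 kcal/mol to the first reaction's barrier less the second's: in sum +12.0 kcal/mol, from -14.4 kcal/mol in electronic energy to -2.4 kcal/mol in free energy (low modes after Grimme, 1 M); a plus raises the first reaction's barrier against the second's.

Of the four steps the step to free energy moves the gap most; the parts of the step to free energy and of the last step have opposite signs.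

Two molecules enter on one side and one ring on the other: going from enthalpy to free energy (harmonic, 1 atm) moves the first reaction's barrier by +10.8 and the second reaction's by -1.5 kcal/mol: the first reaction's step is the higher by 12.3 kcal/mol.

Carbon monoxide and the diene are two molecules that are one structure at the saddle point.

The first reaction: translation +10.4, rotation +2.8, vibrations -2.4 kcal/mol: together the step of +10.8 kcal/mol from enthalpy to free energy (harmonic, 1 atm).

The ring of the second reaction is one molecule that is still one structure at its saddle point.

Of the second reaction's step of -1.5 kcal/mol from enthalpy to free energy (harmonic, 1 atm), translation gives 0.0, rotation -0.1, the vibrations -1.4 kcal/mol.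

Counting whole molecules on the left of each drawing, two and then one: of the two steps from enthalpy to free energy, the motion of whole molecules (translation and rotation) gives +13.2 in the first reaction and -0.1 kcal/mol in the second reaction: in the first reaction the vibrations give back a part of what the lost motion costs.

For the pair here, carbon monoxide plus diene against the lone ring, the step from enthalpy to free energy is the higher for the reaction from two molecules, as in 100 of 100 pairs of this kind.

At the saddle point the two partners are one structure: what were free motions of two whole molecules are vibrations of one; that costs entropy, and so free energy at 298.15 K.

Last of all, back at the ring of the second reaction and the open diene of the first reaction, with zero-point energy the second reaction's barrier changes by -3.6 and the first reaction's by -0.8 kcal/mol: the lower step, by 2.8 kcal/mol, is the second reaction's.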